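`CC(=O)c1ccc([C@H:8]2[CH2:5][C:6](=O)[O:9]2)cc1>>CC(=O)c1ccc([CH:8]=[CH2:5])cc1.O=[C:6]=[O:9]`

`CCC[C@H:8]1[CH2:5][C:6](=O)[O:9]1>>CCC[CH:8]=[CH2:5].O=[C:6]=[O:9]`

The pair shown is made of two reactions of a single class: each time, from left to right as drawn, a loss of carbon dioxide from a beta-lactone ([2+2] cycloreversion to an alkene).

Both reactions have one molecule on the left-hand side, a beta-lactone with a four-membered ring, and two molecules on the right-hand side, an alkene and carbon dioxide. The ring is made up of C8, C5, C6 and O9: C5 is a methylene carbon, C6 is the carbonyl carbon, and C8 carries one hydrogen and the group that varies. On the right-hand side, C5-C6 and C8-O9 are gone and the ring is open. C5 and C8 are the two ends of the alkene, where C5-C8 rises to a double bond. C6 and O9 belong to carbon dioxide, where O9-C6 rises to a double bond beside the carbonyl bond of C6. The one changed group is the substituent on C8: a benzene ring bearing an acetyl group in the 4-acetylphenyl member, an unbranched chain of three carbons in the propyl member. On both sides this group sits directly on C8, an atom whose bonds change: on a ring carbon bonded to O9 on the left, on an alkene carbon on the right. The acetyl group of the 4-acetylphenyl member is further off, on the opposite side of the benzene ring from C8.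

Neither the level nor the medium changes: each number is a reaction energy at B3LYP-D3(BJ)/def2-SVP in the gas phase; a reaction energy is, for both members, the difference between the separate, relaxed molecules of the two sides, left-hand side subtracted from right-hand side; neither kind of energy has structures of its own: structures and harmonic frequencies are those of B3LYP-D3(BJ)/def2-SVP; which member has the lower, that is the more negative, reaction energy is said only for differences above 1.0 kcal/mol; each free energy is that of ideal gases at 1 atm and 298.15 K; one molecule ends as two in both reactions: translation and rotation are gained at the cost of vibration, a gain of entropy that the free energy counts and the electronic energy does not.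

In electronic energy the reaction energy of the 4-acetylphenyl member is -11.8 kcal/mol and that of the propyl member -6.9 kcal/mol; the 4-acetylphenyl member's reaction energy is the lower of the two, by 4.9 kcal/mol.

The reaction energies in free energy are -25.1 kcal/mol (the 4-acetylphenyl member) and -20.8 kcal/mol (the propyl member): the 4-acetylphenyl member is lower in reaction energy by 4.3 kcal/mol.

The difference, the propyl member's reaction energy less the 4-acetylphenyl member's, is itself a reaction energy: that of a formal exchange, the propyl member's reaction run forwards and the 4-acetylphenyl member's run backwards.

The shifts from electronic energy to free energy are -13.3 kcal/mol (the 4-acetylphenyl member) and -13.9 kcal/mol (the propyl member): the difference goes from +4.9 kcal/mol to +4.3 kcal/mol, a change of 0.6 kcal/mol.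

From 106 reactions of this class 196 pairs were formed and counted: signs aside, the median is 13.7 kcal/mol for a reaction energy's shift and 0.4 kcal/mol for a difference's change, and 0.7 kcal/mol bounds the change in eight pairs out of ten; for the 140 pairs that can be ranked in electronic energy, the ranking in free energy is the same in 133, reversed in none and too close to call in 7; the pairs counted for the class include this pair.

For one more pair from the class, carry the difference in electronic energy over unchanged; eight times out of ten the difference in free energy lies within 0.7 kcal/mol of that; of the 140 ranked pairs the ranking survives in 133; single reaction energies are shifted at least twice as much, 13.7 kcal/mol against 0.4 kcal/mol in the median; whether the harmonic treatment is right in itself, these counts do not say.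

In this pair the difference changes by 0.6 kcal/mol, within the rule's 0.7 kcal/mol; the 4-acetylphenyl member stays the lower member, in electronic energy and in free energy.

How often such an estimate holds was counted on some computed cases of the class; for further cases it may hold less often.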